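Look at the bonds that have to be made and broken in `C[N:1](O)[CH2:9][CH:6](O)[C:7](=O)O>>O[CH:6]=[CH2:9].C[N:1](O)[C:7](=O)O`. N1-C7 forms, C6-C7 breaks and C9-N1 breaks, and C6-C9 rises to a double bond. What does that do to the molecule? C7 carries the carboxyl group and starts out bonded to C6; in the product it is bonded to N1, which keeps its methyl and hydroxyl groups in `C[N:1](O)[C:7](=O)O`. C6 and C9 leave as a molecule of their own, `[CH2:9]=[CH:6]O`, and the hydroxyl group stays on C6. At the saddle point the reacting atoms N1, C7, C6 and C9 form a ring of four atoms.

Where do the geometries come from? The saddle point and the minima on both sides were optimised at B3LYP-D3(BJ)/def2-SVP, and every other level you meet today is a single point on those geometries. That leaves you three questions. How high is the barrier to this exchange of partners? What is the reaction energy? And how far do those numbers differ from level to level?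

Before any number, the convention: energies are given in electronic energy at B3LYP-D3(BJ)/def2-SVP in the gas phase, unless something else is named, and a barrier is counted from the minimum at the reactant end of the path. Begin with the level of the geometries, where the calculation finds a barrier in electronic energy above the minimum at the reactant end of the path at B3LYP-D3(BJ)/def2-SVP in the gas phase that comes to 60.8 kcal/mol. Beside it stands a 4.3 kcal/mol reaction energy in electronic energy between the minima at the two ends of the path at B3LYP-D3(BJ)/def2-SVP in the gas phase.

What comes out at the next level, the one that carries the same functional name? Next comes a barrier in electronic energy above the minimum at the reactant end of the path at B3LYP/def2-SVP//B3LYP-D3(BJ)/def2-SVP in the gas phase that comes to 62.4 kcal/mol. With it you get a 1.5 kcal/mol reaction energy in electronic energy between the minima at the two ends of the path at B3LYP/def2-SVP//B3LYP-D3(BJ)/def2-SVP in the gas phase. And the difference from where you began? Set against B3LYP-D3(BJ)/def2-SVP, B3LYP/def2-SVP//B3LYP-D3(BJ)/def2-SVP raises the barrier, counted from the minimum at the reactant end of the path, by 1.6 kcal/mol, both in electronic energy in the gas phase.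

One level remains, with another functional name and another basis set in its label. What does it say about the same saddle point? Here you read a barrier in electronic energy above the minimum at the reactant end of the path at M06-2X/def2-TZVP//B3LYP-D3(BJ)/def2-SVP in the gas phase that comes to 65.4 kcal/mol. Alongside that barrier stands an 8.3 kcal/mol reaction energy in electronic energy between the minima at the two ends of the path at M06-2X/def2-TZVP//B3LYP-D3(BJ)/def2-SVP in the gas phase. And the difference this time? Set against B3LYP-D3(BJ)/def2-SVP, M06-2X/def2-TZVP//B3LYP-D3(BJ)/def2-SVP raises the barrier, counted from the minimum at the reactant end of the path, by 4.6 kcal/mol, both in electronic energy in the gas phase.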